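Made and broken in `C=[C:8]([CH:1]=[O:4])[CH:3](N)[OH:2]>>N[CH:3]=[O:2].C=[C:8]=[CH:1][OH:4]`: O4-H2 forms, O2-H2 and C3-C8 break. In this step a hydrogen-oxygen bond forms, a carbon-carbon bond breaks, a hydrogen-oxygen bond breaks, a carbon-carbon single bond becomes a double bond, a carbon-oxygen single bond becomes a double bond and a carbon-oxygen double bond becomes a single bond; the steps of its class, steps that start from one molecule, taken from two public data sets and computed anew, all share this pattern of bonds between the same elements. Membership goes by the changing bonds and by which of them share an atom, not by what else the molecule bears; the largest member has 10 non-hydrogen atoms.

The reactant is one open-chain molecule with four carbons. C8 is the hub: it carries a methylene end through a double bond, and single bonds to C1 and C3. C1 is an aldehyde carbon, with one hydrogen and a double bond to O4. C3 carries four groups: the amino group, the hydroxyl oxygen O2 with H2 on it, one hydrogen, and C8. The two oxygens stand on the two carbons attached to C8, and H2 is bound to O2 in the reactant and to O4 in the product. At the saddle point the reacting atoms form a ring of six atoms: H2, O2, C3, C8, C1 and O4. The step gives two molecules. One is formamide, `N[CH:3]=[O:2]`, where C3-O2 rises to a double bond and C3 bears the amino group, one hydrogen and O2. The other is an allene, `C=[C:8]=[CH:1][OH:4]`: C8-C1 rises to a double bond and C8 has double bonds on both sides, C1-O4 drops to a single bond, and O4 bears the former H2 as a hydroxyl group.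

In this class one molecule passes through the saddle point; its barriers here are measured from the minimum at the reactant end of the path, at B3LYP-D3(BJ)/def2-SVP, on that level's own geometries and harmonic frequencies, the gas ideal at 1 atm, 298.15 K. A free energy of activation holds more than the electronic barrier: the changes in zero-point energy and thermal enthalpy, and the entropy change times minus the temperature. This step has an electronic barrier of 33.7 kcal/mol; in free energy it stands at 29.6 kcal/mol: a correction of -4.1 kcal/mol. Four in five of 31 counted steps of the class show a correction from -4.3 kcal/mol to -1.4 kcal/mol, median -3.6 kcal/mol; this step's correction lies inside that range. On a further step of the class take 3.6 kcal/mol off the electronic barrier and keep a margin of 2.2 kcal/mol: that held in at least four of five counted steps. The rule's answer for this step is 30.1 kcal/mol, the calculated barrier 29.6 kcal/mol; they part by 0.5 kcal/mol: inside the margin. This step's electronic barrier is better taken from ωB97M-V/def2-TZVP, which on the same geometries gives 41.1 kcal/mol.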